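Two bonds have to be made in `Cl[C:9]#[N+:3][N-:6]c1ccccc1.C1COC([C:7]#[CH:4])O1>>Cl[c:9]1[n:3][n:6](-c2ccccc2)[cH:4][c:7]1C1OCCO1`, C9-C7 and N6-C4, and none is drawn as breaking. In `Cl[C:9]#[N+:3][N-:6]c1ccccc1`, C9 carries the chlorine and N6 the phenyl ring. In `[CH:4]#[C:7]C1OCCO1`, C7 carries the ring with two oxygen atoms and C4 is the terminal alkyne carbon. Joining C9 to C7 and N6 to C4 closes a ring of five atoms: C9, N3, N6, C4 and C7. The step drawn here, read from left to right, is a 1,3-dipolar cycloaddition of a nitrile imine to an alkyne.

How high is the barrier of this step? Which number answers that, once the kind of energy and the level are allowed to vary? Throughout, the level is ωB97M-V/def2-TZVP//B3LYP-D3(BJ)/def2-SVP in the gas phase and the energies are given in electronic energy, unless something else is named; a barrier is counted from the complex of the two partners. The calculation finds a barrier of 7.0 kcal/mol at ωB97M-V/def2-TZVP//B3LYP-D3(BJ)/def2-SVP in the gas phase, in electronic energy, above the complex of the two partners.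

Bare electronic energy is the start of a ladder of kinds of energy. Its next rung carries the zero-point energy, with a barrier of 7.1 kcal/mol at ωB97M-V/def2-TZVP//B3LYP-D3(BJ)/def2-SVP in the gas phase, in electronic energy with zero-point energy, above the complex of the two partners. The enthalpy rung comes next, with a barrier of 6.2 kcal/mol at ωB97M-V/def2-TZVP//B3LYP-D3(BJ)/def2-SVP in the gas phase, in enthalpy, above the complex of the two partners. Free energy in the harmonic treatment brings a barrier of 9.8 kcal/mol at ωB97M-V/def2-TZVP//B3LYP-D3(BJ)/def2-SVP in the gas phase, in free energy (harmonic, 1 atm), above the complex of the two partners. Treating the low modes after Grimme gives a barrier of 8.5 kcal/mol at ωB97M-V/def2-TZVP//B3LYP-D3(BJ)/def2-SVP in the gas phase, in free energy (low modes after Grimme, 1 atm), above the complex of the two partners. A standard state is the reference pressure or concentration to which the free energy of each species is referred. With concentration as the reference, the harmonic free energy stands at a barrier of 9.8 kcal/mol at ωB97M-V/def2-TZVP//B3LYP-D3(BJ)/def2-SVP in the gas phase, in free energy (harmonic, 1 M), above the complex of the two partners. The low-mode treatment on that reference gives a barrier of 8.5 kcal/mol at ωB97M-V/def2-TZVP//B3LYP-D3(BJ)/def2-SVP in the gas phase, in free energy (low modes after Grimme, 1 M), above the complex of the two partners.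

The level of the geometries offers the same ladder. At B3LYP-D3(BJ)/def2-SVP in the gas phase, electronic energy with zero-point energy in place of electronic energy moves the barrier, counted from the complex of the two partners, by 0.1 kcal/mol, which counts as about the same, and at B3LYP-D3(BJ)/def2-SVP in the gas phase, enthalpy in place of electronic energy moves the barrier, counted from the complex of the two partners, by 0.8 kcal/mol, which counts as about the same. Free energy comes next on that ladder: at B3LYP-D3(BJ)/def2-SVP in the gas phase, free energy (harmonic, 1 atm) in place of electronic energy raises the barrier, counted from the complex of the two partners, by 2.8 kcal/mol. The low-mode treatment has its own shift: at B3LYP-D3(BJ)/def2-SVP in the gas phase, free energy (low modes after Grimme, 1 atm) in place of electronic energy raises the barrier, counted from the complex of the two partners, by 1.5 kcal/mol.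

With the geometries kept, the comparison runs across four levels: the barrier in electronic energy above the complex of the two partners in the gas phase, always with the saddle point and the minima on both sides as optimised at B3LYP-D3(BJ)/def2-SVP, comes to 4.8 kcal/mol at B3LYP-D3(BJ)/def2-SVP, 5.7 kcal/mol at B3LYP-D3(BJ)/def2-TZVP, 7.2 kcal/mol at ωB97X-D/6-311+G(d,p) and 7.0 kcal/mol at ωB97M-V/def2-TZVP. Two shifts complete the comparison: with B3LYP-D3(BJ)/def2-SVP as the reference, B3LYP-D3(BJ)/def2-TZVP//B3LYP-D3(BJ)/def2-SVP moves the barrier, counted from the complex of the two partners, by no more than 0.9 kcal/mol, which counts as about the same, in electronic energy in the gas phase, and with B3LYP-D3(BJ)/def2-SVP as the reference, ωB97X-D/6-311+G(d,p)//B3LYP-D3(BJ)/def2-SVP gives a barrier, counted from the complex of the two partners, that is 2.4 kcal/mol higher, in electronic energy in the gas phase.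

The ring closure gives `Cl[c:9]1[n:3][n:6](-c2ccccc2)[cH:4][c:7]1C1OCCO1`, with chlorine on C9 and the ring with two oxygen atoms on C7. The step shows a reaction energy of -111.9 kcal/mol at B3LYP-D3(BJ)/def2-SVP in the gas phase, in electronic energy, between the minima at the two ends of the path. The step has a reaction energy of -116.3 kcal/mol at ωB97M-V/def2-TZVP//B3LYP-D3(BJ)/def2-SVP in the gas phase, in electronic energy, between the minima at the two ends of the path.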